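The drawn structures set the substrate beside the furan: `[CH:9](/C(=O)O/C(=N/C1CCCCC1)NC1CCCCC1)=[CH:5]\c1ccc(cc1)C.[cH:2]1[cH:4]o[cH:7][cH:6]1>>c1cc(ccc1[C@@H:5]1[C@H:7]2O[C@@H:4]([C@H:9]1C(=O)O/C(NC1CCCCC1)=N/C1CCCCC1)[CH:2]=[CH:6]2)C`. In the substrate, C5 and C9 form an alkene. C5 carries a benzene ring with a methyl group opposite the point of attachment. C9 carries a carbonyl group, whose single-bonded oxygen is joined to a carbon bearing two nitrogens, each with a cyclohexyl ring. The furan is a five-membered ring with one oxygen. That oxygen is bonded to C7 and C4, with C6 and C2 between them. Two bonds form, C5-C7 and C9-C4. C5-C9 falls to a single bond. C7-C6 and C2-C4 drop to single bonds, and C6-C2 becomes a double bond. In the product, the oxygen bridges C7 and C4.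

This is a Diels-Alder reaction.

The forecaster was given the structures, the bonds that change, the method and what was asked, and no number. It reasoned that the furan would give up its aromatic stabilisation at the transition state. It thought that the alkene would lose its conjugation with both the aryl ring and the carbonyl group. The forecaster judged that the aryl group would get in the way at C5. The para methyl group was thought to make the alkene slightly less electrophilic. The forecaster argued that the acylated isourea would accept electrons better than a plain ester, but it reasoned that an uncharged carbonyl group without a catalyst would give only moderate activation. The forecaster concluded with one value for the barrier.

For the geometry, the forecaster reasoned that the carbonyl group would polarise the alkene and make C5 the electrophilic end. It expected the nucleophilic furan carbon C7 to bond there first, with charge building up on C9. It expected the aryl group on C5 to oppose this somewhat, so that the two forming bonds should differ only modestly. The forecaster judged the reaction to be fairly late and only weakly exergonic, and it expected rather short forming bonds, with C5-C7 the shorter and C9-C4 the longer.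

Behind both energies and geometries stands a neural network potential, OrbMol v2. The potential was trained to match ωB97M-V with def2-TZVPD. A small network trained on like steps at the potential's target DFT level corrected both geometries and energies. Counting starts at the complex of both partners, with gas-phase electronic energy. The calculation arrives at a barrier that comes to 29.9 kcal/mol; the blind forecast of 27.0 kcal/mol for the barrier was 2.9 kcal/mol too low. The overall step carries a 2.2 kcal/mol reaction energy from one end of the path to the other. The step is slightly uphill in electronic energy from the complex, so the guess of a weakly exergonic reaction did not hold at this level. A single conformer and arrangement of the partners was followed, and a lower one may exist.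

GFN2-xTB gave charges and Wiberg bond orders. The two forming bonds appear as C5-C7 with a bond order of 0.44 at the saddle point and C9-C4 with a bond order of 0.31. The alkene bond of the substrate shows C5-C9 with a bond order of 1.36. Within the furan ring, the carbon-carbon bonds stand as C7-C6 with a bond order of 1.26, C2-C4 with a bond order of 1.30 and C6-C2 with a bond order of 1.57. The substrate has taken up electron density at the transition state, and the furan has given up electron density at the transition state.

The two new bonds of the product appear as C5-C7 at 1.57 Å in the path's last minimum and C9-C4 at 1.58 Å at the product end of the path. The lengths of the forming bonds come next. The optimised structure has C5-C7 measuring 1.99 Å in the transition state; the guess of 2.10 Å for C5-C7 turned out 0.11 Å too long. The other forming bond shows a C9-C4 distance of 2.20 Å at the saddle point; the guess of 2.30 Å for C9-C4 proved 0.10 Å too long. The carbonyl group on the alkene lies away from the diene (exo), and the other approach is not told here.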